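Drawn first, the methylthio case: `CC[C:4]#[N+:3][N-:9]c1ccccc1.CS[C:8]#[CH:6]>>CC[c:4]1[n:3][n:9](-c2ccccc2)[c:8](SC)[cH:6]1`. The partner `CC[C:4]#[N+:3][N-:9]c1ccccc1` has an ethyl group on C4 and a phenyl group on N9. The alkyne `[CH:6]#[C:8]SC` has the methylthio group on C8 and a hydrogen on C6. The other member is `CC[C:4]#[N+:3][N-:9]c1ccccc1.CO[C:8]#[CH:6]>>CC[c:4]1[n:3][n:9](-c2ccccc2)[c:8](OC)[cH:6]1`, with a methoxy group on C8 and the same partner. That one group is the whole change. C4-C6 forms and N9-C8 forms, and the varied group sits right on C8, an atom that takes a new bond. The product `CCc1cc(SC)n(-c2ccccc2)n1` is a five-membered ring with two adjacent nitrogens.

Which heteroatom should help more? The forecaster reasoned that oxygen would be the stronger donor into the alkyne. It expected that donation to push density onto C6 and to help C4 bond there. The forecaster judged sulfur to be the weaker donor, with its larger lone pair overlapping poorly with the carbon system. It thought that sulfur would still offer something through polarizability and a high-lying lone pair. The small methoxy group should count in its own favour as well. The forecaster concluded that the methoxy member would have the lower barrier, and it guessed at the gap between the two as well.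

Read every energy as electronic energy at ωB97M-V/def2-TZVP on geometries from B3LYP-D3(BJ)/def2-SVP in the gas phase unless the sentence names something else, and every barrier as measured from the separated molecules. The blind forecast that the methoxy member would have the lower barrier does not hold: the barrier in electronic energy above the separated molecules at ωB97M-V/def2-TZVP//B3LYP-D3(BJ)/def2-SVP in the gas phase for the methylthio member, 5.4 kcal/mol, is lower than that for the methoxy member, 7.0 kcal/mol. On the size of the gap, the blind forecast of 2.0 kcal/mol for the gap by which the methoxy member would lie below the other, both barriers taken in electronic energy above the separated molecules at ωB97M-V/def2-TZVP//B3LYP-D3(BJ)/def2-SVP in the gas phase, came out 3.6 kcal/mol too large. From one member to the other, the barrier in electronic energy above the separated molecules at ωB97M-V/def2-TZVP//B3LYP-D3(BJ)/def2-SVP in the gas phase of the methylthio member lies 1.6 kcal/mol below that of the methoxy member. The barrier in electronic energy above the separated molecules at B3LYP-D3(BJ)/def2-SVP in the gas phase for the methylthio member, 1.2 kcal/mol, is lower than that for the methoxy member, 4.1 kcal/mol.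

Now the two transition states. The bond orders are of Wiberg's kind, in the IAO basis and the charges are IAO charges, at B3LYP-D3(BJ)/def2-SVP. The transition state is early in both members. The two members are about the same in the mean share of their change in bond order that the two forming bonds have made, the charge on C4 and the charge on N9, all at the transition state.

The group stands on C8, and the bond closing there is N9-C8. The other new bond is C4-C6. Taking this pair of bonds, C4-C6 and N9-C8 are about equally far along at the transition state of the methoxy member. Across both members, on how evenly the bonds change, the synchronicity at the transition state of the methoxy member, 0.93, is larger than that at the transition state of the methylthio member, 0.71. For where the step ends, the reaction energy in electronic energy between the separate, relaxed molecules of the two sides at ωB97M-V/def2-TZVP//B3LYP-D3(BJ)/def2-SVP in the gas phase for the methylthio member, -107.1 kcal/mol, is higher than that for the methoxy member, -116.1 kcal/mol.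

Back to the atom that carries the group: the charge on C8 at the transition state of the methoxy member, 0.16 e, is more positive than that at the transition state of the methylthio member, -0.20 e. Then the terminal carbon of the alkyne: the charge on C6 at the transition state of the methoxy member, -0.36 e, is more negative than that at the transition state of the methylthio member, -0.27 e.

Does the charge on C6 go along with the barrier in this pair?

In this pair the lower barrier in electronic energy above the separated molecules at ωB97M-V/def2-TZVP//B3LYP-D3(BJ)/def2-SVP in the gas phase goes with the less negative charge on C6 at the transition state.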